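Read from the drawn structures, the case is a nitrile oxide meeting a vinyl sulfide. In `Fc1ccc([C:1]#[N+:9][O-:2])cc1` the carbon C1 carries a para-fluorophenyl ring and is triply bonded to N9, which bears a formal positive charge; the terminal oxygen O2 bears the formal negative charge. In `CS[CH:3]=[CH2:6]` the alkene carbon C3 carries the methylthio group, while C6 is an unsubstituted methylene end. The product `CS[C@@H:3]1[O:2][N:9]=[C:1](c2ccc(F)cc2)[CH2:6]1` places the sulfur substituent on the ring carbon next to oxygen, and the aryl group stays on C1.

Two bonds are made in this step: C1-C6 forms and O2-C3 forms. On the drawing, C1-N9 drops to a double bond and C6-C3 drops to a single bond. At the saddle point the reacting atoms C1, N9, O2, C3 and C6 make up a ring of five atoms. The saddle point and the minima on both sides of it were optimised at B3LYP-D3(BJ)/def2-SVP; every other level discussed below is a single point on those geometries.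

What remains open is how high the saddle point lies, how the reaction energy comes out, and by how much each figure moves when the level is changed. As to conventions, energies are given in electronic energy at B3LYP-D3(BJ)/def2-SVP in the gas phase, unless something else is named, and a barrier is counted from the separated molecules. For the climb, the calculation gives a barrier of 5.6 kcal/mol in electronic energy above the separated molecules at B3LYP-D3(BJ)/def2-SVP in the gas phase. Keeping the functional and changing the basis set, it gives a barrier of 8.2 kcal/mol in electronic energy above the separated molecules at B3LYP-D3(BJ)/def2-TZVP//B3LYP-D3(BJ)/def2-SVP in the gas phase. Among the other functionals in the same basis set as the geometry, one yields a barrier of 6.2 kcal/mol in electronic energy above the separated molecules at PBE0-D3(BJ)/def2-SVP//B3LYP-D3(BJ)/def2-SVP in the gas phase. The next yields a barrier of 11.1 kcal/mol in electronic energy above the separated molecules at M06-2X/def2-SVP//B3LYP-D3(BJ)/def2-SVP in the gas phase. The two range-separated functionals follow, and the calculation gives a barrier of 12.9 kcal/mol in electronic energy above the separated molecules at ωB97X-D/def2-TZVP//B3LYP-D3(BJ)/def2-SVP in the gas phase. The other one returns a barrier of 11.2 kcal/mol in electronic energy above the separated molecules at ωB97M-V/def2-TZVP//B3LYP-D3(BJ)/def2-SVP in the gas phase.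

The reaction energies are taken in the same sequence. The calculation gives a reaction energy of -45.3 kcal/mol in electronic energy between the separate, relaxed molecules of the two sides at B3LYP-D3(BJ)/def2-SVP in the gas phase. With the other basis set it gives a reaction energy of -40.6 kcal/mol in electronic energy between the separate, relaxed molecules of the two sides at B3LYP-D3(BJ)/def2-TZVP//B3LYP-D3(BJ)/def2-SVP in the gas phase. Then come a reaction energy of -51.8 kcal/mol in electronic energy between the separate, relaxed molecules of the two sides at PBE0-D3(BJ)/def2-SVP//B3LYP-D3(BJ)/def2-SVP in the gas phase and a reaction energy of -51.6 kcal/mol in electronic energy between the separate, relaxed molecules of the two sides at M06-2X/def2-SVP//B3LYP-D3(BJ)/def2-SVP in the gas phase. The remaining pair of values are a reaction energy of -46.7 kcal/mol in electronic energy between the separate, relaxed molecules of the two sides at ωB97X-D/def2-TZVP//B3LYP-D3(BJ)/def2-SVP in the gas phase and a reaction energy of -51.8 kcal/mol in electronic energy between the separate, relaxed molecules of the two sides at ωB97M-V/def2-TZVP//B3LYP-D3(BJ)/def2-SVP in the gas phase.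

How does each barrier stand against that of the geometry's own level? According to the calculation, going from B3LYP-D3(BJ)/def2-SVP to B3LYP-D3(BJ)/def2-TZVP//B3LYP-D3(BJ)/def2-SVP, in electronic energy in the gas phase, raises the barrier, counted from the separated molecules, by 2.6 kcal/mol. Next, going from B3LYP-D3(BJ)/def2-SVP to PBE0-D3(BJ)/def2-SVP//B3LYP-D3(BJ)/def2-SVP, in electronic energy in the gas phase, moves the barrier, counted from the separated molecules, by 0.6 kcal/mol, which counts as about the same. In turn, going from B3LYP-D3(BJ)/def2-SVP to M06-2X/def2-SVP//B3LYP-D3(BJ)/def2-SVP, in electronic energy in the gas phase, raises the barrier, counted from the separated molecules, by 5.5 kcal/mol. For the range-separated pair, going from B3LYP-D3(BJ)/def2-SVP to ωB97X-D/def2-TZVP//B3LYP-D3(BJ)/def2-SVP, in electronic energy in the gas phase, raises the barrier, counted from the separated molecules, by 7.3 kcal/mol. Finally, going from B3LYP-D3(BJ)/def2-SVP to ωB97M-V/def2-TZVP//B3LYP-D3(BJ)/def2-SVP, in electronic energy in the gas phase, raises the barrier, counted from the separated molecules, by 5.6 kcal/mol.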